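Question: for the transfer of a methyl group from a sulfonium cation to fluoride, how high is the barrier, how long are the two changing bonds at the saddle point, and where on the path does that saddle point lie?

The forecaster could see the drawn structures, the bonds that change, the level and the medium; it could see no number of the calculation. The reaction is `[F-:1].C[S@+:8](Cc1ccccc1)[CH3:7]>>[F:1][CH3:7].C[S:8]Cc1ccccc1`. A bare fluoride ion meets a cation whose sulfur carries two methyl groups and a benzyl group. The bond F1-C7 forms and the bond C7-S8 breaks, which gives `[CH3:7][F:1]` and the neutral sulfide `C[S:8]Cc1ccccc1`. For the naming of the two reactants, partner A is `[F-:1]`, which bears F1, and partner B is `C[S+:8]([CH3:7])Cc1ccccc1`, which bears C7 and S8.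

The forecaster reasoned that this is a backside substitution at an open methyl carbon. It reasoned that the sulfide should leave readily, since it departs as a neutral molecule. The meeting of anion and cation was expected to pull the step toward the products, and the forecaster thought that the polar medium would temper this pull. From there the forecaster inferred that the saddle point should come early on the path. The sulfur bond of C7 was accordingly expected to be only partly stretched, and the fluorine was expected to stand well outside its final distance. For the barrier, the forecaster argued that the medium would take away the stabilisation of a first complex between the ions. What remained should, in the forecaster's view, be the intrinsic cost of attack on an activated methyl group.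

Now the calculation, beginning with the geometry. The path has a single stage. The optimised saddle point has a single imaginary frequency of 541i cm-1 and an angle F1-C7-S8 of 179° at the transition state. The forming bond appears there as F1-C7 measuring 1.95 Å at the transition state, against F1-C7 measuring 1.41 Å at the product end of the path. The blind forecast of 1.98 Å for F1-C7 at the transition state is 0.03 Å longer than the calculated value and counts as a hit. The breaking bond starts as C7-S8 measuring 1.81 Å at the reactant end of the path, and the saddle point has C7-S8 measuring 2.28 Å at the transition state. On this second distance, the forecast of 2.22 Å for C7-S8 is 0.06 Å shorter than the calculated value and counts as a hit.

The next question is how high the saddle point stands. As to conventions, what follows is electronic energy at ωB97M-V/def2-TZVP on geometries from B3LYP-D3(BJ)/ma-def2-SVP (with p functions on hydrogen) in a conductor-like polarizable continuum model of acetonitrile wherever nothing else is named, with each barrier counted from the separated molecules; the geometries were optimised in that medium too. At the level of the geometries themselves the climb comes out as a 14.6 kcal/mol barrier in electronic energy above the separated molecules at B3LYP-D3(BJ)/ma-def2-SVP (with p functions on hydrogen) in a conductor-like polarizable continuum model of acetonitrile. Its make-up is given by a splitting into parts: the 0.0 kcal/mol of electronic energy to distort partner A, the 25.5 kcal/mol of electronic energy to distort partner B and the electronic interaction energy of -10.9 kcal/mol between them add up to the barrier of 14.6 kcal/mol in electronic energy above the separated molecules at B3LYP-D3(BJ)/ma-def2-SVP (with p functions on hydrogen) in a conductor-like polarizable continuum model of acetonitrile. The calculation finds for the whole step a -20.2 kcal/mol reaction energy in electronic energy between the separate, relaxed molecules of the two sides at ωB97M-V/def2-TZVP//B3LYP-D3(BJ)/ma-def2-SVP (with p functions on hydrogen) in a conductor-like polarizable continuum model of acetonitrile. The refined energy of the saddle point corresponds to an 11.2 kcal/mol barrier in electronic energy above the separated molecules at ωB97M-V/def2-TZVP//B3LYP-D3(BJ)/ma-def2-SVP (with p functions on hydrogen) in a conductor-like polarizable continuum model of acetonitrile. Regarding that height, the blind forecast of 12.0 kcal/mol for the barrier in electronic energy above the separated molecules at ωB97M-V/def2-TZVP//B3LYP-D3(BJ)/ma-def2-SVP (with p functions on hydrogen) in a conductor-like polarizable continuum model of acetonitrile lies 0.8 kcal/mol over the calculated value and counts as a hit.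

What is left is the place of the saddle point on the path, which is read from bond orders and charges. Here bond orders are Wiberg bond orders in the IAO basis and charges are IAO charges, at B3LYP-D3(BJ)/ma-def2-SVP (with p functions on hydrogen). The charge on fluorine goes from F1 with a charge of -0.92 e at the reactant end of the path to F1 with a charge of -0.75 e at the transition state, and partner A has given up 0.25 e of charge at the transition state. For the new bond, F1-C7 has made 37% of its change in bond order at the transition state. For the old one, C7-S8 has made 46% of its change in bond order. As a single figure, on average the two forming and breaking bonds stand at 41% of their change in bond order. The blind forecast that the transition state would be early does not hold: the saddle point is central.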